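Start with what sits at the reacting atoms, in the drawing: `c1cc([C:4]([CH:5]=[C:1]=[O:9])=[O:3])ccn1.[CH:7]#[CH:10]>>c1cc(-[c:4]2[cH:5][c:1](=[O:9])[cH:10][cH:7][o:3]2)ccn1`.

As drawn, from left to right, this step is a [4+2] cycloaddition of an alpha-oxoketene with an alkyne to a 4H-pyran-4-one.

In the left molecule, C4 is a carbonyl carbon: it carries O3 by a double bond and is also bonded to the pyridine ring and to C5. The pyridine ring is joined through the carbon opposite its nitrogen, and that nitrogen appears in none of the bond changes. C5 bears one hydrogen and links C4 to C1. C1 is the ketene carbon, with double bonds to C5 and O9 and no hydrogen. The chain O3, C4, C5, C1 is four atoms in a row, with O3 at one end and C1 at the other. These two ends take up the partner.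

The other molecule is acetylene: C7 and C10 joined by a triple bond, with one hydrogen on each and no other group at either carbon. Its two carbons are the two atoms that the chain needs to make a ring.

Two bonds form, O3-C7 and C1-C10. Each alkyne carbon goes to a different end of the chain: C7 to the oxygen, C10 to the ketene carbon. The bonds in between change order. O3-C4 drops to a single bond, C4-C5 rises to a double bond, C5-C1 drops to a single bond, and the triple bond C7-C10 drops to a double bond. O9 is drawn with a double bond to C1 on both sides.

New in the product is a six-membered ring containing O3, which now bears two carbons, C4 and C7. C1 is a ring ketone carbon between C5 and C10, and C4, now a ring carbon too, still carries the pyridine ring.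

B3LYP-D3(BJ)/def2-SVP for energies, geometries and harmonic frequencies alike, ideal gases at 298.15 K and 1 atm each; in this class two molecules meet at the saddle point, and barriers count from the separated molecules.

Added here are the changes in zero-point energy and thermal enthalpy and the entropy term, which is minus the temperature times the change in entropy.

The barrier goes from 14.3 kcal/mol in electronic energy to 25.8 kcal/mol in free energy: by +11.5 kcal/mol.

By itself the entropy term is +11.2 kcal/mol: two molecules that moved freely are one unit at the saddle point, and that motion is now vibration.

239 reactions counted for the class: a median correction of +12.7 kcal/mol, four in five between +11.4 kcal/mol and +13.9 kcal/mol; here it lies inside that range.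

Among these reactions a correction of +12.7 kcal/mol brought the electronic barrier to the one in free energy, within a margin of 1.3 kcal/mol, in at least four cases in five.

Here: 14.3 kcal/mol plus 12.7 kcal/mol makes 27.0 kcal/mol, against 25.8 kcal/mol computed: 1.2 kcal/mol apart, inside the margin. This step's electronic barrier is better taken from ωB97M-V/def2-TZVP, which on the same geometries gives 22.3 kcal/mol.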